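What can be read off `C[C:4](=O)[C:8](C)=[C:5](N)[NH2:6]` before any energy is asked for? C4 is a carbonyl carbon that carries a methyl group and is bonded to C8. C8 bears a methyl group of its own and is double-bonded to C5. C5 holds two amino groups, and one of them is N6. The products are the amide `C[C:4](=O)[NH2:6]` and the aminoalkyne `C[C:8]#[C:5]N`. So the acetyl carbon has to change partners. C4-N6 forms, C4-C8 breaks, and C5-N6 breaks. C5-C8, drawn double in the reactant, is drawn triple in the alkyne. At the saddle point the reacting atoms C4, C8, C5 and N6 form a ring of four atoms.

A sceptic needs the convention ahead of any number. Here it is: the level is B3LYP-D3(BJ)/def2-SVP in the gas phase and the energies are given in electronic energy, unless something else is named; a barrier is counted from the minimum at the reactant end of the path. The saddle point and the minima on both sides were optimised at that level, and every other level is a single point on those structures.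

How high is the climb, and what does each level make of it? Computed level by level, the barrier in electronic energy above the minimum at the reactant end of the path in the gas phase, always with the saddle point and the minima on both sides as optimised at B3LYP-D3(BJ)/def2-SVP, comes to 77.7 kcal/mol at B3LYP-D3(BJ)/def2-SVP, 77.3 kcal/mol at B3LYP/def2-SVP, 77.9 kcal/mol at M06-2X/def2-TZVP and 76.2 kcal/mol at ωB97M-V/def2-TZVP.

What does the step cost between its two ends? The geometry's own level yields a reaction energy of 32.9 kcal/mol in electronic energy between the minima at the two ends of the path at B3LYP-D3(BJ)/def2-SVP in the gas phase. With the dispersion term left out, the result is a reaction energy of 31.0 kcal/mol in electronic energy between the minima at the two ends of the path at B3LYP/def2-SVP//B3LYP-D3(BJ)/def2-SVP in the gas phase. Next comes a reaction energy of 28.2 kcal/mol in electronic energy between the minima at the two ends of the path at M06-2X/def2-TZVP//B3LYP-D3(BJ)/def2-SVP in the gas phase. The remaining single point has a reaction energy of 30.2 kcal/mol in electronic energy between the minima at the two ends of the path at ωB97M-V/def2-TZVP//B3LYP-D3(BJ)/def2-SVP in the gas phase.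

Now the shifts of the barrier against the geometry's own level, in the same order. What does the dispersion term do? At B3LYP-D3(BJ)/def2-SVP, in electronic energy, the D3(BJ) dispersion term moves the barrier, counted from the minimum at the reactant end of the path, by 0.4 kcal/mol, which counts as about the same. What of the next level? In electronic energy in the gas phase, the change from B3LYP-D3(BJ)/def2-SVP to M06-2X/def2-TZVP//B3LYP-D3(BJ)/def2-SVP moves the barrier, counted from the minimum at the reactant end of the path, by 0.2 kcal/mol, which counts as about the same. And the remaining one? In electronic energy in the gas phase, the change from B3LYP-D3(BJ)/def2-SVP to ωB97M-V/def2-TZVP//B3LYP-D3(BJ)/def2-SVP lowers the barrier, counted from the minimum at the reactant end of the path, by 1.5 kcal/mol.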